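`O=[C:2]=[C:9](Cl)Cl.c1coc([C:7]#[CH:1])c1`

Two bonds have to be made, C9-C1 and C2-C7, and the reaction as drawn shows where they go: `O=[C:2]=[C:9](Cl)Cl.c1coc([C:7]#[CH:1])c1>>O=[C:2]1[C:9](Cl)(Cl)[CH:1]=[C:7]1c1ccco1`. No drawn bond breaks outright. C9-C2 drops to a single bond, and C7-C1 is a triple bond on the left and a double bond on the right. On the reagent side, `O=[C:2]=[C:9](Cl)Cl` is the ketene: C2 is its central carbon, bonded to oxygen and to C9, and C9 carries both chlorines. The alkyne `[CH:1]#[C:7]c1ccco1` has a hydrogen on C1 and the furan ring on C7. The product `O=C1C(c2ccco2)=CC1(Cl)Cl` is a four-membered ring with the furan ring still attached. As drawn, from left to right, this step is a [2+2] cycloaddition of a ketene with an alkyne to a cyclobutenone.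

Anyone planning this reaction wants a number for the climb to the saddle point. How high is that climb? From which starting point is it counted? How much does the answer move with the method, and how much with a solvent around the molecules?

Take the plain case to begin with. The setting, unless another is named: electronic energy, ωB97M-V/def2-TZVP//B3LYP-D3(BJ)/def2-SVP, the gas phase, with a barrier measured from the separated molecules. Coming together, the two molecules face a 21.8 kcal/mol barrier at ωB97M-V/def2-TZVP//B3LYP-D3(BJ)/def2-SVP in the gas phase, in electronic energy, above the separated molecules.

The two partners can also settle into a complex at the reactant end of the path, and that minimum is a starting point of its own. The same saddle point then carries a 25.6 kcal/mol barrier at ωB97M-V/def2-TZVP//B3LYP-D3(BJ)/def2-SVP in the gas phase, in electronic energy, above the complex of the two partners. How far apart do the two zeros lie? Counted from the complex of the two partners the barrier in electronic energy at B3LYP-D3(BJ)/def2-SVP in the gas phase is 5.6 kcal/mol higher than counted from the separated molecules. Keep basis-set superposition in mind: with a double-zeta basis, partners that sit close use each other's basis functions, so the complex and the saddle point both come out a few kcal/mol too low relative to the separated molecules.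

Now leave the structures alone and turn to the method used for the energy. What does that choice do to the climb? With the saddle point and the minima on both sides kept as optimised at B3LYP-D3(BJ)/def2-SVP, the barrier in electronic energy above the separated molecules in the gas phase comes to 15.3 kcal/mol at B3LYP-D3(BJ)/def2-SVP, 14.4 kcal/mol at PBE0-D3(BJ)/def2-TZVP, 22.3 kcal/mol at ωB97X-D/def2-TZVP and 21.8 kcal/mol at ωB97M-V/def2-TZVP. Taking the method that made the geometries as the reference, going from B3LYP-D3(BJ)/def2-SVP to PBE0-D3(BJ)/def2-TZVP//B3LYP-D3(BJ)/def2-SVP, in electronic energy in the gas phase, moves the barrier, counted from the separated molecules, by 0.9 kcal/mol: the two values count as about the same. Against the same reference, going from B3LYP-D3(BJ)/def2-SVP to ωB97X-D/def2-TZVP//B3LYP-D3(BJ)/def2-SVP, in electronic energy in the gas phase, raises the barrier, counted from the separated molecules, by 7.0 kcal/mol.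

What does a surrounding solvent do to the climb? One solvent comes in two treatments. At B3LYP-D3(BJ)/def2-SVP, in electronic energy, a conductor-like polarizable continuum model of toluene in place of the gas phase lowers the barrier, counted from the separated molecules, by 1.7 kcal/mol. At B3LYP-D3(BJ)/def2-SVP, in electronic energy, the SMD (solvation model based on density) continuum model of toluene in place of the gas phase lowers the barrier, counted from the separated molecules, by 2.0 kcal/mol. A second solvent also comes in two treatments. At B3LYP-D3(BJ)/def2-SVP, in electronic energy, a conductor-like polarizable continuum model of acetonitrile in place of the gas phase lowers the barrier, counted from the separated molecules, by 3.4 kcal/mol. At B3LYP-D3(BJ)/def2-SVP, in electronic energy, the SMD (solvation model based on density) continuum model of acetonitrile in place of the gas phase lowers the barrier, counted from the separated molecules, by 4.0 kcal/mol.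

That leaves the destination, the four-membered ring itself. The step shows a -52.6 kcal/mol reaction energy at B3LYP-D3(BJ)/def2-SVP in the gas phase, in electronic energy, between the minima at the two ends of the path. It ends on a -51.6 kcal/mol reaction energy at ωB97M-V/def2-TZVP//B3LYP-D3(BJ)/def2-SVP in the gas phase, in electronic energy, between the minima at the two ends of the path.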